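`CC[C:2](C)=[N+:7]=[N-:9].CS[CH:4]=[CH2:5]`

Five atoms carry all the change in this step: C2, N7 and N9 of the diazo compound `CC[C:2](C)=[N+:7]=[N-:9]`, and C4 and C5 of the vinyl sulfide `CS[CH:4]=[CH2:5]`. At the saddle point these reacting atoms form a ring of five. What can be read from the drawings alone? C2 bears an ethyl and a methyl group and is tied to N7, which carries the formal positive charge; N9 at the end carries the negative one. C4 holds the methylthio group, and C5 is the methylene end of the alkene. Two bonds form: C2-C4 is a new bond between the two substituted carbons, and N9-C5 is a new bond at the two ends. In the same step C2-N7 drops to a single bond and C4-C5 drops to a single bond. The product is `CC[C@:2]1(C)[N:7]=[N:9][CH2:5][C@H:4]1SC`, in which both formal charges are gone.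

The drawings give no height for the saddle point. Before asking for one, a sceptic wants to know what any such number refers to. Here the level is B3LYP-D3(BJ)/def2-SVP in the gas phase and the energies are given in electronic energy, unless something else is named; a barrier is counted from the separated molecules. All structures were optimised at that level, and every other level named below is a single point on those structures.

How high is the saddle point at the level that found it? The answer is a barrier of 11.5 kcal/mol in electronic energy above the separated molecules at B3LYP-D3(BJ)/def2-SVP in the gas phase. And where does the product lie? The same calculation yields a reaction energy in electronic energy between the separate, relaxed molecules of the two sides at B3LYP-D3(BJ)/def2-SVP in the gas phase that comes to -32.7 kcal/mol.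

What happens to the barrier when the basis set is kept and only the other part of the level's name is changed? In electronic energy in the gas phase, the change from B3LYP-D3(BJ)/def2-SVP to PBE0-D3(BJ)/def2-SVP//B3LYP-D3(BJ)/def2-SVP moves the barrier, counted from the separated molecules, by 0.5 kcal/mol, which counts as about the same. For the two sides of the reaction, this level returns a reaction energy in electronic energy between the separate, relaxed molecules of the two sides at PBE0-D3(BJ)/def2-SVP//B3LYP-D3(BJ)/def2-SVP in the gas phase that comes to -40.7 kcal/mol.

Next come two levels that share a basis set of another name. What do they say? In electronic energy in the gas phase, the change from B3LYP-D3(BJ)/def2-SVP to ωB97X-D/6-311+G(d,p)//B3LYP-D3(BJ)/def2-SVP raises the barrier, counted from the separated molecules, by 3.6 kcal/mol. In electronic energy in the gas phase, the change from B3LYP-D3(BJ)/def2-SVP to M06-2X/6-311+G(d,p)//B3LYP-D3(BJ)/def2-SVP raises the barrier, counted from the separated molecules, by 2.6 kcal/mol. Their reaction energies are still open. One has a reaction energy in electronic energy between the separate, relaxed molecules of the two sides at ωB97X-D/6-311+G(d,p)//B3LYP-D3(BJ)/def2-SVP in the gas phase that comes to -39.1 kcal/mol. The other has a reaction energy in electronic energy between the separate, relaxed molecules of the two sides at M06-2X/6-311+G(d,p)//B3LYP-D3(BJ)/def2-SVP in the gas phase that comes to -39.0 kcal/mol.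

One level is left, with a basis set of its own. In electronic energy in the gas phase, the change from B3LYP-D3(BJ)/def2-SVP to M06-2X/def2-TZVP//B3LYP-D3(BJ)/def2-SVP raises the barrier, counted from the separated molecules, by 5.7 kcal/mol. Its product side stands at a reaction energy in electronic energy between the separate, relaxed molecules of the two sides at M06-2X/def2-TZVP//B3LYP-D3(BJ)/def2-SVP in the gas phase that comes to -35.1 kcal/mol.

How far apart, then, do the barriers of this one saddle point stand when set side by side? To set them out, keeping the structures of the saddle point and of the minima on both sides as B3LYP-D3(BJ)/def2-SVP gave them, the barrier in electronic energy above the separated molecules in the gas phase is 11.5 kcal/mol at B3LYP-D3(BJ)/def2-SVP, 14.1 kcal/mol at M06-2X/6-311+G(d,p), 17.2 kcal/mol at M06-2X/def2-TZVP, 11.0 kcal/mol at PBE0-D3(BJ)/def2-SVP and 15.2 kcal/mol at ωB97X-D/6-311+G(d,p).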